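The question is how high the barrier of the step `C[C:1]1=[C:3](c2ncco2)[C:8](=[O:7])[C:6](=[O:2])[O:10]1>>C[C:1]([C:3](c1ncco1)=[C:8]=[O:7])=[O:10].[C-:6]#[O+:2]` lies, and what its transition state looks like.

At first sight the forecaster pictured C6 leaving the ring with its own oxygen O2. As drawn, from left to right, this step is a loss of carbon monoxide from a furan-2,3-dione to an alpha-oxoketene. The reactant is drawn as a five-membered ring. Going round it, the ring atoms are C1, C3, C8, C6 and O10. C1 bears a methyl group and is double-bonded to C3, and C3 bears an oxazole ring. C8 carries the carbonyl oxygen O7, C6 carries the carbonyl oxygen O2, and O10 links C6 back to C1. As drawn, O10-C6 breaks and C6-C8 breaks, so C6 departs with O2 as carbon monoxide. In the open product O10-C1 rises to a double bond, C3-C1 drops to a single bond and C8-C3 rises to a double bond, while in the carbon monoxide C6-O2 rises to a triple bond. C8 is now the central carbon of the ketene, with O7 on it, and C1 holds O10 as the carbonyl oxygen of an acetyl group.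

The forecaster reasoned that the two adjacent carbonyl groups would repel each other and leave the dione primed to lose carbon monoxide. It argued that the release of a very stable small molecule should help the step along. It reasoned that the oxazole ring could delocalize charge as the ketene develops, and that this should take a little off the barrier. The forecaster concluded that the barrier should be one that moderate heating could pass.

For the transition state the forecaster expected both breaking bonds to be considerably stretched but unequal. It reasoned that the polar bond O10-C6 should have stretched further than C6-C8. It argued that both bonds should be well stretched while the fragments would still be clearly bound, and it concluded that the transition state should be central.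

What follows is free energy (low modes after Grimme, 1 M) at ωB97M-V/def2-TZVP on geometries from B3LYP-D3(BJ)/def2-SVP in the gas phase wherever nothing else is named, with each barrier counted from the minimum at the reactant end of the path. For the loss of carbon monoxide from the dione, the calculation gives a barrier in free energy (low modes after Grimme, 1 M) above the minimum at the reactant end of the path at ωB97M-V/def2-TZVP//B3LYP-D3(BJ)/def2-SVP in the gas phase that comes to 25.8 kcal/mol. The blind forecast of 29.0 kcal/mol for the barrier in free energy (low modes after Grimme, 1 M) above the minimum at the reactant end of the path at ωB97M-V/def2-TZVP//B3LYP-D3(BJ)/def2-SVP in the gas phase was 3.2 kcal/mol too high. The step as a whole carries a reaction energy in free energy (low modes after Grimme, 1 M) between the minima at the two ends of the path at ωB97M-V/def2-TZVP//B3LYP-D3(BJ)/def2-SVP in the gas phase that comes to 7.6 kcal/mol.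

Now the path itself. The path runs in two stages through a single transition state, with no minimum between them. The carbon-oxygen bond of the ring runs from an O10-C6 distance of 1.39 Å at the reactant end of the path to an O10-C6 distance of 2.16 Å at the transition state. The forecast of 2.00 Å for O10-C6 was 0.16 Å too short. The carbon-carbon bond of the ring that must open runs from a C6-C8 distance of 1.56 Å at the reactant end of the path to a C6-C8 distance of 2.22 Å at the transition state. The forecast of 1.88 Å for C6-C8 was 0.34 Å too short.

What remains is the electronic state of the atoms and bonds at this point. Charges are IAO charges and bond orders are Wiberg bond orders in the IAO basis, at B3LYP-D3(BJ)/def2-SVP. For the departing carbon, the calculation pairs C6 with a charge of 0.47 e at the reactant end of the path with C6 with a charge of 0.23 e at the transition state. The ring oxygen appears as O10 with a charge of -0.31 e at the reactant end of the path and O10 with a charge of -0.40 e at the transition state. The carbon of the coming ketene appears as C8 with a charge of 0.30 e at the reactant end of the path and C8 with a charge of 0.46 e at the transition state.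

The two bonds to the departing carbon stand at an O10-C6 bond order of 0.19 and a C6-C8 bond order of 0.26. The leaving fragment itself carries a C6-O2 bond order of 2.43. The acetyl end of the open chain shows an O10-C1 bond order of 1.68 and a C3-C1 bond order of 1.09. The ketene end shows a C8-C3 bond order of 1.41 and a C8-O7 bond order of 2.04. O10-C6 has made 82% of its change in bond order, and C6-C8 has made 71% of its change in bond order. The two breaking bonds have made 76% of their change in bond order on average. The blind forecast that the transition state would be central does not hold: the transition state is late.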